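What sits at the reacting atoms? The step is drawn as `N#CC/[CH:4]=[S+:8]/[O-:3].CC(=O)[C:6]#[CH:2]>>CC(=O)[C:6]1=[CH:2][O:3][S:8][C@@H:4]1CC#N`. C4 bears a hydrogen and a cyanomethyl group and is double-bonded to S8, which carries a formal positive charge and holds O3 with its formal negative charge. On the other partner, the acetyl group stands on C6, and C2 at the far end of the triple bond bears only a hydrogen. Two bonds form, C4-C6 and O3-C2. C4-S8 drops to a single bond, and C6-C2 drops to a double bond. In the drawn product, C4, C6, C2, O3 and S8 make a ring of five atoms.

The step drawn here, read from left to right, is a 1,3-dipolar cycloaddition of a sulfine (a thiocarbonyl oxide) to an alkyne.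

What could be inferred from these structures alone? The forecaster reasoned that the ketone would polarize the triple bond and make C2 its electron-poor end. It expected O3 to be the more nucleophilic end of the dipole. The forecaster judged that an activated alkyne meeting a poorly stabilized dipole should have a barrier below those of unactivated alkynes. It expected the weak sulfur-oxygen link and the lost charge delocalization of the sulfine to work against that. The forecaster argued that trading two pi bonds for two sigma bonds should release much energy. It expected a ring holding a sulfur-oxygen single bond to release less than a carbon-only cycloaddition would.

Before any number means anything, its reference has to be known: barriers are counted from the separated molecules; unless something else is named they are given in electronic energy, in the gas phase, at ωB97M-V/def2-TZVP//B3LYP-D3(BJ)/def2-SVP. How high is the saddle point on that footing? The calculation finds a 14.6 kcal/mol barrier in electronic energy above the separated molecules at ωB97M-V/def2-TZVP//B3LYP-D3(BJ)/def2-SVP in the gas phase. The blind forecast of 15.0 kcal/mol for the barrier in electronic energy above the separated molecules at ωB97M-V/def2-TZVP//B3LYP-D3(BJ)/def2-SVP in the gas phase came out 0.4 kcal/mol too high, which counts as a hit.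

Is that bare figure the whole answer? Zero-point energy is the vibrational energy that a molecule retains even at absolute zero. Including it, the computed figure is a 15.7 kcal/mol barrier in electronic energy with zero-point energy above the separated molecules at ωB97M-V/def2-TZVP//B3LYP-D3(BJ)/def2-SVP in the gas phase. Next comes a 15.1 kcal/mol barrier in enthalpy above the separated molecules at ωB97M-V/def2-TZVP//B3LYP-D3(BJ)/def2-SVP in the gas phase.

What happens with free energy? Going from electronic energy to free energy (harmonic, 1 atm) at B3LYP-D3(BJ)/def2-SVP in the gas phase raises the barrier, counted from the separated molecules, by 13.8 kcal/mol. The corresponding figure is a 28.4 kcal/mol barrier in free energy (harmonic, 1 atm) above the separated molecules at ωB97M-V/def2-TZVP//B3LYP-D3(BJ)/def2-SVP in the gas phase. What of the treatment of low modes? Here the calculation has a 29.2 kcal/mol barrier in free energy (low modes after Grimme, 1 atm) above the separated molecules at ωB97M-V/def2-TZVP//B3LYP-D3(BJ)/def2-SVP in the gas phase. And the standard state? The answer is a 26.5 kcal/mol barrier in free energy (harmonic, 1 M) above the separated molecules at ωB97M-V/def2-TZVP//B3LYP-D3(BJ)/def2-SVP in the gas phase. With both choices applied, the result is a 27.3 kcal/mol barrier in free energy (low modes after Grimme, 1 M) above the separated molecules at ωB97M-V/def2-TZVP//B3LYP-D3(BJ)/def2-SVP in the gas phase.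

Where does the step lead? The two sides differ by a reaction energy of -64.3 kcal/mol in electronic energy between the separate, relaxed molecules of the two sides at ωB97M-V/def2-TZVP//B3LYP-D3(BJ)/def2-SVP in the gas phase. The blind forecast of -35.0 kcal/mol for the reaction energy in electronic energy between the separate, relaxed molecules of the two sides at ωB97M-V/def2-TZVP//B3LYP-D3(BJ)/def2-SVP in the gas phase came out 29.3 kcal/mol too high. The path itself has a reaction energy of -56.6 kcal/mol in electronic energy between the minima at the two ends of the path at ωB97M-V/def2-TZVP//B3LYP-D3(BJ)/def2-SVP in the gas phase. Its companion figure is a reaction energy of -67.5 kcal/mol in electronic energy between the minima at the two ends of the path at B3LYP-D3(BJ)/def2-SVP in the gas phase.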